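What has to be made and broken in `C/[N+:4]([CH2-:9])=[CH:1]/c1ccc(F)cc1.Br[C:2]#[CH:7]>>C[N:4]1[CH2:9][C:2](Br)=[CH:7][C@@H:1]1c1ccc(F)cc1`?

Two bonds have to be made, C1-C7 and C9-C2, and no bond has to be broken outright. The step drawn here, read from left to right, is a 1,3-dipolar cycloaddition of an azomethine ylide to an alkyne.

Take the left side. The ylide is a chain of three atoms, C1, N4 and C9. N4 carries a methyl group and the formal positive charge, and it is double-bonded to C1. C1 holds one hydrogen and a phenyl ring with fluorine para to it. C9 is a methylene end with the formal negative charge. The partner is bromoacetylene, whose triple bond C7-C2 has bromine on C2 and hydrogen on C7.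

On the right side stands one molecule with a five-membered ring of N4, C9, C2, C7 and C1. The bromine-bearing C2 is the ring atom joined to C9, and the hydrogen-bearing C7 is the one joined to C1. C1-N4 drops to a single bond, and the formal charges are gone. C7-C2 is a double bond in the ring. C1 is now a stereocentre, drawn with one configuration.

Each reaction energy is taken between the separate, relaxed molecules of the two sides; both levels are run on one set of geometries, from B3LYP-D3(BJ)/def2-SVP; all energies are electronic energies in the gas phase. The reaction energy of this step is -81.6 kcal/mol at B3LYP/def2-SVP, -88.6 kcal/mol at B3LYP-D3(BJ)/def2-SVP: a shift of -7.0 kcal/mol. Within the class, over 482 counted steps, shifts run from -9.2 kcal/mol to -6.0 kcal/mol in eight cases of ten, with a median of -7.4 kcal/mol; among those counted, this step lies inside that span. With a further step of this class in hand, take 7.4 kcal/mol off the value at B3LYP/def2-SVP, and the result estimates that step's reaction energy at B3LYP-D3(BJ)/def2-SVP, allowing 1.8 kcal/mol, that span's farthest reach from its median; what the margin covers is the shift's spread among the counted steps, not the error of either level. Worked on this step, -81.6 kcal/mol less 7.4 kcal/mol makes -89.0 kcal/mol, where B3LYP-D3(BJ)/def2-SVP gives -88.6 kcal/mol, a gap of 0.4 kcal/mol, inside the margin.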